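`C[C:2]1=[C:8](Oc2ccccc2)[CH2:3][C:6](=O)[O:4][CH2:1]1`

The reactant is a six-membered ring with one oxygen atom in it. A methyl group stands on C2 and a phenoxy group on C8, and these two atoms share the ring's carbon-carbon double bond. C1 is a methylene next to C2 and is bonded to the ring oxygen O4. C3 is a methylene next to C8 and is bonded to the carbonyl carbon C6, which also bears O4. The step as drawn is `C[C:2]1=[C:8](Oc2ccccc2)[CH2:3][C:6](=O)[O:4][CH2:1]1>>C[C:2]([C:8](Oc1ccccc1)=[CH2:3])=[CH2:1].O=[C:6]=[O:4]`. As drawn, from left to right, this step is a retro-hetero-Diels-Alder loss of carbon dioxide from a 3,6-dihydro-2-pyranone to a diene. C3-C6 and C1-O4 break, and C6 leaves with O4 as carbon dioxide. C8-C2 drops to a single bond, whereas C3-C8, C2-C1 and O4-C6 each rise to a double bond.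

From these structures the forecaster reasoned that no intermediate would be plausible. It thought that no group could stabilize a discrete diradical or zwitterion long enough, and it expected one transition state and one continuous stage. The forecaster judged C1-O4 to be the weaker bond. It reasoned that O4 would carry developing negative charge and that C1 would acquire allyl-cation character. The methyl and phenoxy groups were thought to stabilize that positive charge, so C1-O4 should break ahead of C3-C6. The forecaster assumed that both bonds would be partly lost before the diene and carbon dioxide regained their stabilization. It reasoned that the two donor groups should lower the barrier somewhat. The forecaster concluded that the transition state would be central.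

Now the path, from its reactant end. Energies are given in electronic energy at B3LYP-D3(BJ)/def2-SVP in the gas phase, unless something else is named, and a barrier is counted from the minimum at the reactant end of the path. The bond orders are of Wiberg's kind, in the IAO basis. The blind forecast that the path would run in one stage holds: the path has a single stage. The two bonds to watch are C3-C6 and C1-O4. 1% into the stretch of the path in which the bonds change, the electronic energy at B3LYP-D3(BJ)/def2-SVP in the gas phase stands at 11.1 kcal/mol above the minimum at the reactant end of the path; C3-C6 is 1.53 Å long (bond order 0.94), C1-O4 is 1.54 Å long (0.86).

Where does the transition state lie? The transition state lies at 47% of the stretch of the path in which the bonds change. The saddle point carries a barrier of 32.4 kcal/mol in electronic energy above the minimum at the reactant end of the path at B3LYP-D3(BJ)/def2-SVP in the gas phase. Beside it stands a barrier of 37.6 kcal/mol in electronic energy above the minimum at the reactant end of the path at ωB97M-V/def2-TZVP//B3LYP-D3(BJ)/def2-SVP in the gas phase. On the height of the saddle point, the blind forecast of 39.0 kcal/mol for the barrier in electronic energy above the minimum at the reactant end of the path at B3LYP-D3(BJ)/def2-SVP in the gas phase lies 6.6 kcal/mol over the calculated value. The blind forecast that the transition state would be central holds: judged by how far the bond changes have come, the transition state is central.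

Do the bonds change together or one after the other? The forecast that C1-O4 would change before C3-C6 along the path holds: along the path C1-O4 changes before C3-C6. Bond by bond, C1-O4 is half changed at 33% of the stretch of the path in which the bonds change, and C3-C6 is half changed at 67% of that stretch.

The same two bonds, C3-C6 and C1-O4, come up once more. 50% into the stretch of the path in which the bonds change, the electronic energy at B3LYP-D3(BJ)/def2-SVP in the gas phase stands at 32.2 kcal/mol above the minimum at the reactant end of the path; C3-C6 is 1.70 Å long (bond order 0.70), C1-O4 is 2.25 Å long (0.23). The point at 50% of that stretch is not the path's end: its energy stands 32.0 kcal/mol above the minimum at the product end of the path. The calculation gives a 0.2 kcal/mol reaction energy in electronic energy between the minima at the two ends of the path at B3LYP-D3(BJ)/def2-SVP in the gas phase.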